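The bonds at stake stand in this reaction: `c1(cc[c:8](c(c1)N)[O-:9])[C@H]1N(C(C[C@@H](c2c(Br)cccc2)[C@@H]1[N+]([O-])=O)=O)Cc1cnccc1.[CH3:1][Br:5]>>c1cncc(CN2[C@H](c3cc([c:8]([O:9][CH3:1])cc3)N)[C@@H]([N+]([O-])=O)[C@@H](CC2=O)c2ccccc2Br)c1.[Br-:5]`. O9-C1 forms and C1-Br5 breaks.

The drawing shows a displacement of halide from an alkyl halide by an aryloxide.

O9 is the oxygen on ring carbon C8, and in the substrate it carries the negative charge. C1 is the methyl carbon of the bromomethane, bonded there to Br5. In the products O9 bears that methyl group and Br5 stands as bromide. The second bromine of the substrate, on an aryl ring, keeps its bond in the drawn product.

How high is the saddle point between these two sides? Does one number answer that, or does the answer shift with the kind of energy and with the zero of the count?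

Energies need a frame, and this text has one: the zero is the separate molecules, in gas-phase electronic energy, if nothing else is said. The coordinates and energies were taken from the neural network potential OrbMol v2.

What, then, is the height in that frame? This step has a barrier of 3.6 kcal/mol in electronic energy above the separate molecules. A single initial conformer stands behind the barrier.

Is that figure tied to the bare electronic energy? The next kind on hand is free energy, with low modes after Grimme. That treatment places each vibration between an oscillator and a free rotor, and the softer the vibration, the closer to the rotor. Free energy (298 K and 1 atm, low modes treated after Grimme) instead of electronic energy lifts the barrier counted from the separated molecules by 11.9 kcal/mol. That places the step at a barrier of 15.5 kcal/mol in free energy above the isolated molecules.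

Two partners offer a second zero: the pair of them held together, beside the isolated molecules. How far does that choice move the number? The step then shows a barrier of 12.5 kcal/mol in electronic energy above the two partners' complex. From the two partners' complex the electronic barrier is 8.9 kcal/mol higher than from the separated molecules. The step also has a barrier of 13.9 kcal/mol in free energy above the partners' complex. The potential was trained to match ωB97M-V in def2-TZVPD.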